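Exam question: follow the step `C[N+:7](C)([O-:2])[C:5]1(C2CC2)CC[CH2:1]1>>C[N:7](C)[OH:2].C1CC1[C:5]1=[CH:1]CC1` along its path and give its bonds, its transition state and its barrier.

H1-O2 has to form, while H1-C1 and C5-N7 have to break. C1-C5 rises to a double bond. The two products are `C[N:7](C)[OH:2]`, which holds N7, O2 and H1, and `[CH:1]1=[C:5](C2CC2)CC1`, the ring that keeps C1 and C5.

The reactant holds a four-membered ring and a three-membered ring, joined by a single bond. It also holds a nitrogen with a formal positive charge beside an oxygen with a formal negative charge. Nitrogen N7 bears two methyl groups and O2, and its fourth bond goes to C5. C5 is a ring carbon that also bears the three-membered ring. C1 is the ring neighbour of C5 and holds H1. So H1 has to travel from C1 to O2, and N7 has to part from C5. The two methyl groups stay on N7, and the three-membered ring stays on C5. The two remaining carbons of the four-membered ring carry no changing bond.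

As drawn, from left to right, this step is a Cope elimination.

Still open are the height of the way up and the timing of these changes. Energies and bond orders now enter the answer, and they need a common reading: unless the sentence names something else, read every energy as electronic energy at B3LYP-D3(BJ)/def2-SVP in the gas phase and every barrier as measured from the minimum at the reactant end of the path. Charges are IAO charges and bond orders are Wiberg bond orders in the IAO basis.

Look at H1, which stands between C1 and O2, and at the bond C5-N7. The point at 49% of the stretch of the path in which the bonds change has an electronic energy at B3LYP-D3(BJ)/def2-SVP in the gas phase of 20.3 kcal/mol above the minimum at the reactant end of the path, with 1.51 Å for H1-O2 (bond order 0.21), 1.17 Å for H1-C1 (0.70), 2.16 Å for C5-N7 (0.43).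

Where does the transition state lie? The transition state comes at 58% of the stretch of the path in which the bonds change. Early or late is judged here by the bond orders: on average the three forming and breaking bonds have come 52% of their way at the transition state (early under 40%, late over 60%), which makes it central; the place on the way, in per cent of the stretch, is a second measure.

How high is it? The climb there amounts to a barrier of 22.0 kcal/mol at B3LYP-D3(BJ)/def2-SVP in the gas phase, in electronic energy, above the minimum at the reactant end of the path. Beside that figure stands a barrier of 32.1 kcal/mol at ωB97M-V/def2-TZVP//B3LYP-D3(BJ)/def2-SVP in the gas phase, in electronic energy, above the minimum at the reactant end of the path.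

Do H1-C1 and H1-O2 change together or one after the other? Along the path H1-C1 and H1-O2 change together.

How do the two stand at the transition state? H1-C1 and H1-O2 are about equally far along at the transition state.

And C5-N7? C5-N7 reaches half of its change at 49% of the stretch of the path in which the bonds change.

The path has a single stage.

Return to H1-O2, H1-C1 and C5-N7: the point at 100% of the stretch of the path in which the bonds change has an electronic energy at B3LYP-D3(BJ)/def2-SVP in the gas phase of 8.5 kcal/mol above the minimum at the reactant end of the path, with 0.99 Å for H1-O2 (bond order 0.79), 1.91 Å for H1-C1 (0.07), 2.55 Å for C5-N7 (0.06). At 100% of that stretch the path is not yet at its end: the energy there lies 5.7 kcal/mol above the minimum at the product end of the path. The calculation gives a reaction energy of 2.8 kcal/mol at B3LYP-D3(BJ)/def2-SVP in the gas phase, in electronic energy, between the minima at the two ends of the path.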